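A: `C/[CH:2]=[C:5](/C)[C:9](=O)[CH2:4]O>>C[C@@H:2]([C:5](C)=[C:9]=O)[CH2:4]O` is the first reaction, and `C[CH:3](CO[C:13](O)=[O:12])[CH3:11]>>C[C:3](CO[CH:13](O)[OH:12])=[CH2:11]` is the second reaction. Each is drawn with its reacting atoms labelled, and each right side is an isomer of its left side.

B: Take the left side of the first reaction. What sits on C9?

A: C9 is a ketone carbon. It carries the carbonyl oxygen, and its two carbon neighbours are C5 and C4. C4 is a methylene carbon with a hydroxyl group on it. C5 is an alkene carbon with a methyl group, and C2, at the other end of that double bond, carries a methyl group and one hydrogen. One open-chain molecule goes in: an enone with six carbon atoms and two oxygen atoms, its double bond conjugated to the carbonyl group.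

B: Follow C4, then. On the left side it is attached to C9, and on the right side it is attached to C2.

A: Yes. C4-C2 forms and C4-C9 breaks. The hydroxymethyl group crosses from the carbonyl carbon to the alkene carbon at the other end of the chain. In the same step C9-C5 rises to a double bond and C5-C2 drops to a single bond. The reacting atoms C2, C5, C9 and C4 form a ring of four atoms at the transition state, and every one of the four changing bonds runs between two carbon atoms.

B: The oxygen on C9 keeps its double bond. C9 then ends with two double bonds, one to C5 and one to that oxygen, and two neighbours where the left side gave it three.

A: That unit is a ketene. C5 keeps its methyl group and sits in the ketene as its inner carbon's neighbour on the chain side. C2 goes from three neighbours to four: its hydrogen, its methyl group, C5 and the hydroxymethyl group. Those four are all different, and a stereocentre stands at C2 on the right side that the left side lacks. The hydroxyl group on C4 comes through untouched.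

B: An enone goes in, a ketene comes out, and C4 has crossed from C9 to C2.

A: The level is ωB97M-V/def2-TZVP on geometries from B3LYP-D3(BJ)/def2-SVP in the gas phase throughout; each barrier is counted from the minimum at the reactant end of the path. A frequency calculation at B3LYP-D3(BJ)/def2-SVP gives the zero-point and thermal terms; the temperature is 298.15 K. From electronic energy to free energy, the first reaction's barrier in kcal/mol reads 87.8 (electronic energy), 85.2 (zero-point energy added), 85.2 (enthalpy), 85.6 (free energy, harmonic, 1 atm), 85.4 (free energy, low modes after Grimme, 1 M).

B: Now the second reaction. On its left side C13 is a carbonyl carbon with a hydroxyl group and an ester oxygen that leads into an isobutyl chain.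

A: One open-chain molecule goes in here too: carbonic acid esterified once, with five carbon atoms and three oxygen atoms. O12 is the carbonyl oxygen on C13. The ester oxygen is bonded to a methylene group, and that methylene group is bonded to C3, a branching carbon. C3 carries one hydrogen, H3, along with a methyl group and C11, a further methyl carbon with H11 among its three hydrogens.

B: Both named hydrogens start on carbon, on the neighbours C3 and C11. Where do they end?

A: H3 ends on C13 and H11 ends on O12. C13-H3 forms and O12-H11 forms. C3-H3 breaks and C11-H11 breaks. C3-C11 rises to a double bond and C13-O12 drops to a single bond. The reacting atoms C3, C11, H11, O12, C13 and H3 form a ring of six atoms at the transition state.

B: The right side then has a methylene end at C11, double-bonded to C3, and C3 has gone from four neighbours to three.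

A: And C13, the carbonyl carbon of the left side, ends with four single bonds: to H3, to its original hydroxyl group, to the new hydroxyl group at O12 and to the ester oxygen. Two hydroxyl groups sit on C13 at the end. The methylene group next to the ester oxygen and the methyl group on C3 are untouched, and every heavy atom keeps the heavy neighbours it started with.

B: C3 and C11 have given up their hydrogens along that ring, and C13 and O12 have taken them in.

A: From electronic energy to free energy, the second reaction's barrier in kcal/mol reads 86.2 (electronic energy), 81.1 (zero-point energy added), 80.5 (enthalpy), 82.2 (free energy, harmonic, 1 atm), 81.9 (free energy, low modes after Grimme, 1 M).

B: Compare the two left sides. Each is an open chain of eight heavy atoms with a carbonyl group and a hydroxyl group.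

A: Each reaction also trades one double bond for another. In the first reaction one carbon-carbon double bond goes and another arrives next to it. In the second reaction a carbonyl double bond goes and a carbon-carbon double bond arrives at the other end of the molecule. The first reaction moves a carbon group across a ring of four atoms and changes which heavy atoms are joined. The second reaction passes two hydrogens around a ring of six atoms. Moving the standard state from 1 atm to 1 M leaves both free-energy barriers as they are: in each reaction one species goes in and one saddle point comes out. The low modes' treatment after Grimme moves the first reaction's barrier by -0.2 and the second's by -0.3 kcal/mol in the last step, apart from the standard state.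

B: C3 and C11 each give up a hydrogen in the second reaction, and the two receiving atoms are C13 and O12.

A: Read side by side, in the second reaction a hydrogen is among the atoms whose bonds form or break, in the first reaction none is; both start from one molecule and end as one; the two are paired because their electronic barriers lie within 5.0 kcal/mol, their heavy atoms within three, they share no molecule and are not of one class. The first reaction's barrier is the higher in both: by 1.6 kcal/mol in electronic energy and by 3.5 kcal/mol in free energy (low modes after Grimme, 1 M), a gap wider by 1.9 kcal/mol. Zero-point energy changes the first reaction's barrier less the second's by +2.5, the step to enthalpy by +0.6, the step to free energy by -1.3 and the last step by +0.1 kcal/mol: +1.9 kcal/mol in all, from +1.6 kcal/mol in electronic energy to +3.5 kcal/mol in free energy (low modes after Grimme, 1 M); a plus raises the first reaction's barrier against the second's. Of the four steps zero-point energy moves the gap most; in 74 of every 100 pairs of this kind (a hydrogen at the changing bonds in one reaction alone; both from one molecule to one) drawn as this one is, computed alike, in which one step leads at all, the same step leads; zero-point energy and the step to free energy pull against each other. Zero-point energy shifts the second reaction's barrier by -5.1 and the first reaction's by -2.6 kcal/mol; 2.5 kcal/mol lies between the two steps, and the lower one is the second reaction's.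

B: C3-H3 sits on the branching carbon of the isobutyl chain in the second reaction, right beside the methyl carbon C11.

A: In the calculation, above 2,500 cm-1 the first reaction has ten modes in the reactant and ten at the saddle point, the second ten and eight; in both the first count equals the number of bonds to hydrogen atoms; in the second reaction two bonds to hydrogen break, C3-H3 and C11-H11, and two such modes are missing at the saddle point; in the first reaction none breaks and none is missing. Split between the stretches of the bonds to hydrogen and everything else, the first reaction's zero-point step has -0.3 from the modes above 2,500 cm-1 and -2.3 kcal/mol from all other modes together, the second's -8.8 and +3.7 kcal/mol: the part of the modes above 2,500 cm-1 is the lower in the second reaction, by 8.5 kcal/mol. For our pair, H3 and H11 stand at the changing bonds of the second reaction, and the zero-point step is the lower where a hydrogen is among the atoms whose bonds form or break, as in 79 of 100 pairs of this kind; here every pair of the kind is counted, whichever step leads, and only the two zero-point steps are compared. The modes above 2,500 cm-1 are the stretches of the bonds to hydrogen; in the second reaction the two bonds to hydrogen that break have no such stretch at the saddle point, and these stretches' zero-point energy comes off the barrier; of the 8.5 kcal/mol that the modes above 2,500 cm-1 put between the two zero-point steps, all other modes together take back 6.0 kcal/mol.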